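The question is which bonds change in the step `COC(=O)[C:7](C#N)=[N+:4]=[N-:1].CN(C)C(=O)[C:8]#[N:9]>>COC(=O)[C@:7]1(C#N)[N:4]=[N:1][N:9]=[C:8]1C(=O)N(C)C`, and what barrier the calculation gives for it. C7, the carbon of the diazo group, bears two groups beside N4: a methyl ester, joined through its carbonyl carbon, and a cyano group. N4 is the central nitrogen of the diazo group and carries the formal positive charge; N1 is the end nitrogen and carries the formal negative charge. The second molecule is a nitrile. Its carbon, C8, is triply bonded to N9 and bears a dimethylamide group, joined through the amide carbonyl carbon; N9 bears nothing else. The step drawn here, read from left to right, is a 1,3-dipolar cycloaddition of a diazo compound to a nitrile.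

Two bonds form: C7-C8 joins the diazo carbon to the nitrile carbon, and N1-N9 joins the end nitrogen of the diazo group to the nitrile nitrogen. At the saddle point the reacting atoms C7, N4, N1, N9 and C8 form a ring of five atoms. C7-N4, double in the diazo compound, drops to a single bond. C8-N9 is triple in the nitrile and double in the product. N4-N1 is drawn double on both sides of the arrow. The bonds inside the ester, cyano and dimethylamide groups are drawn alike on both sides. New in the product is a five-membered ring of two carbons and three nitrogens. C7 now bears four single bonds, to the ester group, the cyano group, N4 and C8, and is drawn with a defined configuration; C8 bears the dimethylamide group, and the product is drawn with no formal charges.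

On geometries from B3LYP-D3(BJ)/def2-SVP throughout: electronic energies in the gas phase, with barriers from the separated molecules. This step's barrier reads 28.3 kcal/mol at M06-2X/def2-TZVP and 24.8 kcal/mol at ωB97M-V/def2-TZVP, a move by -3.5 kcal/mol. That move has a median of -1.8 kcal/mol in its class (47 steps computed alike) and runs from -2.9 kcal/mol to -1.0 kcal/mol in eight of ten: this step lies under the lower end of that span. In eight of ten or more of these steps the class's median, added to the barrier at M06-2X/def2-TZVP, gave the barrier at ωB97M-V/def2-TZVP to within 1.1 kcal/mol: on a next step of the class computed alike allow for that much. This step's own sum, 26.5 kcal/mol, misses its barrier at ωB97M-V/def2-TZVP by 1.7 kcal/mol: more than the allowance; taken as it is, the barrier at M06-2X/def2-TZVP misses that at ωB97M-V/def2-TZVP by 3.5 kcal/mol; this step is one of the 47 steps counted.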